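Question: for the splitting of the four-membered ring of `OC[C@H]1CCO1` into `C=C` and `O=CCO`, how high is the barrier, how long are the two breaking bonds at the saddle point, and where does the transition state stand between the two sides?

The forecaster thought at once of a four-membered ring that comes apart into two double-bonded fragments. The drawn structures show what that means. In the labelled reactant `OC[C@@H:2]1[O:7][CH2:6][CH2:5]1` the ring is made of C2, O7, C6 and C5, and C2 carries the hydroxymethyl group. C2-C5 breaks and C6-O7 breaks. C5-C6 rises to a double bond, and C2-O7 rises to a double bond. The four reacting atoms are the ring itself, so the transition state is a ring of four atoms.

The forecaster reasoned that four electrons in so small a ring could not make good orbital contact for both new pi bonds at once. It reasoned that the forming pi bonds would therefore give the transition state scant stabilisation. The transition state was expected to behave much like a stretched diradical. The forecaster concluded that the barrier should be of the kind that goes with breaking a carbon-carbon bond with scant help from bond making. Opening the small ring was expected to take something off that height, but the forecaster thought that this would leave the picture unchanged.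

On the two lengths the forecaster argued from the substituent. It reasoned that the hydroxymethyl group on C2 could stabilise radical or partial positive character growing on that carbon. It thought that a lone pair on O7 could feed density into C2 as the carbonyl group begins to form. Both effects should, in the forecaster's view, let C2-C5 stretch furthest. For C6-O7 the forecaster pictured an unsubstituted methylene carbon with no such support, so that bond was expected to be stretched to a smaller extent. The forecaster judged that both sigma bonds would be much lengthened while the pi bonds would be only partly made, so it expected a central transition state.

Bond orders (Wiberg, IAO basis) and IAO charges are ours, at B3LYP-D3(BJ)/def2-SVP on the geometries of the data set of Grambow, Pattanaik and Green, as is any energy named at that level. The saddle point and the energies at B97-D3/def2-mSVP are that set's own: electronic energies in the gas phase, each side as the set optimised it, the molecules of a side together as one complex. The set checked that the motion of the imaginary mode fits the bonds that change, and it reports no path followed down from the saddle point.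

In the reactant the calculation gives a C2-C5 distance of 1.54 Å in the reactant and a C6-O7 distance of 1.46 Å. The saddle point has C2-C5 at 1.92 Å and C6-O7 at 2.08 Å at the transition state. The forecast that C2-C5 would stretch furthest does not hold: C6-O7 is stretched further. The bond orders of the two breaking bonds can be set side by side: the bond order of C6-O7 at the transition state, 0.33, is smaller than that of C2-C5, 0.49. Expressed as shares of each bond's own change, C2-C5 stands at 50% of its change in bond order at the transition state, and C6-O7 stands at 65% of its change in bond order. The two bonds that gain double-bond character show a C5-C6 bond order of 1.30 and a C2-O7 bond order of 1.24.

The charges speak to the character that the forecast placed on C2. The calculation gives a charge of 0.09 e on C2 in the reactant and a charge of -0.44 e on O7. At the saddle point it gives a charge of 0.23 e on C2 at the transition state and a charge of -0.59 e on O7.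

Now the energies. The calculation gives a barrier of 56.2 kcal/mol above the reactant. Between the two sides it finds a 1.8 kcal/mol reaction energy. For the back reaction it gives a reverse barrier above the products' complex that comes to 54.5 kcal/mol.

The verdicts, item by item. On the height: the blind forecast of 61.0 kcal/mol for the barrier lies 4.8 kcal/mol over the calculated value. On the carbon-carbon bond: the blind forecast of 2.25 Å for C2-C5 at the transition state is 0.33 Å longer than the calculated value. On the carbon-oxygen bond: the forecast of 1.95 Å for C6-O7 is 0.13 Å shorter than the calculated value and counts as a hit. On the place of the transition state: the blind forecast that the transition state would be central holds: this is a central transition state. A second calculation, at the more reliable ωB97M-V/def2-TZVP//B3LYP-D3(BJ)/def2-SVP, gives this step a forward barrier of 64.6 kcal/mol and a reaction energy of +7.3 kcal/mol.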